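`CC[c:5]1o[cH:3][cH:7][cH:1]1.N#C[C:8]#[C:6]C#N`

You have an ethyl group on C5 of the furan, a hydrogen on C3, and a cyano group on each alkyne carbon, C8 and C6: `CC[c:5]1o[cH:3][cH:7][cH:1]1.N#C[C:8]#[C:6]C#N>>CC[C@:5]12O[C@H:3]([CH:7]=[CH:1]1)[C:6](C#N)=[C:8]2C#N`. The step drawn here, read from left to right, is a Diels-Alder reaction with an alkyne as the dienophile. What are the two molecules on the left? One is ethylfuran, a five-membered ring in which the oxygen links C5 and C3, with C1 and C7 completing the ring. The other is dicyanoacetylene, a chain of four carbons with a nitrogen at each end and the triple bond C8-C6 at its centre. And on the right? You find one molecule, a bicycle: a six-membered carbon ring of C5, C1, C7, C3, C6 and C8, with the oxygen bridging C5 and C3. Which bonds are new? C5-C8 forms, and C3-C6 forms. Which are gone? No link between two atoms disappears, but the multiple bonds are redrawn: C5-C1 drops to a single bond, C7-C3 drops to a single bond, and C1-C7 rises to a double bond. C8-C6, triple on the left, is a double bond on the right. In the product, C5 has four neighbours, none of them hydrogen, and C3 has four neighbours, one of them hydrogen. A reaction energy is the difference between the separate, relaxed molecules of the two sides; the energies are electronic, in the gas phase; the geometries come from B3LYP-D3(BJ)/def2-SVP and stay the same at both levels. This step's reaction energy reads -17.2 kcal/mol at B3LYP-D3(BJ)/def2-SVP and -14.1 kcal/mol at B3LYP-D3(BJ)/def2-TZVP; the shift is +3.1 kcal/mol. Among the 121 steps counted for this class, the median shift is +5.7 kcal/mol, with eight of ten between +4.9 kcal/mol and +8.3 kcal/mol; among those counted, this step lies under that span. Given a further step of the class, the reaction energy at B3LYP-D3(BJ)/def2-TZVP is estimated as the one at B3LYP-D3(BJ)/def2-SVP plus 5.7 kcal/mol, allowing 2.6 kcal/mol (how far that span reaches from its median); it is the shift's spread that the margin measures: how near either level comes to the true value is another matter. For this step the rule yields -17.2 kcal/mol plus 5.7 kcal/mol, that is -11.5 kcal/mol, against -14.1 kcal/mol at B3LYP-D3(BJ)/def2-TZVP; the two values lie 2.6 kcal/mol apart, inside the margin; since the margin is the span's longer side, a step beyond the end nearer the median can still lie inside it.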